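`COc1c(C(C)C)c2nc(Nc3ccc(N4CCCC4)cc3)ncc2[cH:2][cH:8]1.[CH3:3]`

C8-C3 is the bond to make, and I read it off `COc1c(C(C)C)c2nc(Nc3ccc(N4CCCC4)cc3)ncc2[cH:2][cH:8]1.[CH3:3]>>CO[C]1C(C(C)C)=c2nc(Nc3ccc(N4CCCC4)cc3)ncc2=[CH:2][C@H:8]1[CH3:3]`. No bond is drawn as breaking. C3 is the carbon of the methyl radical. C8 is a ring carbon that bears hydrogen in the substrate. C8-C2 turns into a single bond. That gives me one new bond and one ring bond to watch.

The drawing shows an attack of a small carbon radical at a ring carbon of a six-membered aromatic ring.

Now the neighbours. C8 stands next to the ring carbon that bears the methoxy group. The next ring carbon along bears the isopropyl group. C2 is joined to a carbon shared with the other ring. That other ring holds two nitrogen atoms, and the carbon between them carries the aryl amino group. In the product C8 bears hydrogen and the methyl group, and the unpaired electron is drawn on the carbon with the methoxy group.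

So I have two questions about geometry. How far apart are C8 and C3 in the transition structure? And what has happened to C8-C2 there? The computation returns a C8-C3 length of 2.18 Å at the transition state, with a C8-C2 distance of 1.39 Å at the saddle. Beside that I set C8-C2 measuring 1.37 Å at the path's start. On the right of the arrow I read C8-C3 measuring 1.54 Å at the product end, with C8-C2 of length 1.49 Å at the path's product end.

Now I turn to the energies. Here the zero is the separate molecules, with gas-phase free energy (1 atm, 298 K, low modes treated after Grimme). The source of both energies and geometries is a neural network potential, OrbMol v2. How high is the climb? The step has a barrier of 19.2 kcal/mol. And where do the products lie? The step closes with a reaction energy of -4.0 kcal/mol, between the separated, relaxed molecules of both sides. One starting conformer stands behind the barrier. The potential stands in for ωB97M-V with def2-TZVPD. The energy of the separated reactants was raised by four tenths of a kcal/mol, to match DFT on similar steps.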